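`C/[N:2]=[C:5](\c1ccc(-c2ccco2)cc1)[N:6]=[N+:7]=[N-:9]`

The open molecule carries a methyl group on N2. C5 carries a benzene ring with a furyl ring at its para position. C5 is joined to N2 by a double bond and, through N6, to the azide chain N6, N7, N9. With its labels, the step is written `C/[N:2]=[C:5](\c1ccc(-c2ccco2)cc1)[N:6]=[N+:7]=[N-:9]>>C[n:2]1[c:5](-c2ccc(-c3ccco3)cc2)[n:6][n:7][n:9]1`. The step drawn here, read from left to right, is an azide-tetrazole ring closure. The product holds a five-membered ring of four nitrogen atoms and one carbon atom. Its new bond, N2-N9, joins the imine nitrogen to the end of the azide chain.

The forecaster reasoned that the lone pair of N2 would attack N9. It thought that the main cost would be the distortion needed to bend the azide chain toward N2. Although the lone pair of N2 already faces the azide in the drawn E imine, the forecaster mistakenly argued that rotation or inversion would be needed before N9 could reach N2, and that this preparation would count toward the barrier. It also expected the aryl group to stabilize the open azide slightly and to raise the barrier a little. The forecaster reasoned that the closed ring would be clearly favoured, so the step should run clearly downhill.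

How high is the barrier? The level is ωB97M-V/def2-TZVP//B3LYP-D3(BJ)/def2-SVP in the gas phase and the energies are given in electronic energy, unless something else is named; a barrier is counted from the reactant at its lowest located minimum. The calculation finds a barrier of 13.8 kcal/mol in electronic energy above the reactant at its lowest located minimum at ωB97M-V/def2-TZVP//B3LYP-D3(BJ)/def2-SVP in the gas phase. The blind forecast of 20.0 kcal/mol for the barrier in electronic energy above the reactant at its lowest located minimum at ωB97M-V/def2-TZVP//B3LYP-D3(BJ)/def2-SVP in the gas phase came out 6.2 kcal/mol too high.

Zero-point energy is the vibrational energy that a molecule retains in its lowest vibrational state. With this term included, the saddle point stands at a barrier of 13.4 kcal/mol in electronic energy with zero-point energy above the reactant at its lowest located minimum at ωB97M-V/def2-TZVP//B3LYP-D3(BJ)/def2-SVP in the gas phase. Enthalpy comes next, with a barrier of 12.9 kcal/mol in enthalpy above the reactant at its lowest located minimum at ωB97M-V/def2-TZVP//B3LYP-D3(BJ)/def2-SVP in the gas phase. Free energy brings a barrier of 14.0 kcal/mol in free energy (harmonic, 1 atm) above the reactant at its lowest located minimum at ωB97M-V/def2-TZVP//B3LYP-D3(BJ)/def2-SVP in the gas phase. Its other standard state brings a barrier of 14.0 kcal/mol in free energy (harmonic, 1 M) above the reactant at its lowest located minimum at ωB97M-V/def2-TZVP//B3LYP-D3(BJ)/def2-SVP in the gas phase. A separate treatment of the low modes yields a barrier of 13.9 kcal/mol in free energy (low modes after Grimme, 1 atm) above the reactant at its lowest located minimum at ωB97M-V/def2-TZVP//B3LYP-D3(BJ)/def2-SVP in the gas phase. With the standard state changed as well, the step has a barrier of 13.9 kcal/mol in free energy (low modes after Grimme, 1 M) above the reactant at its lowest located minimum at ωB97M-V/def2-TZVP//B3LYP-D3(BJ)/def2-SVP in the gas phase.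

The same structures can then be taken through other levels. The barrier in electronic energy above the reactant at its lowest located minimum in the gas phase, always with the saddle point and the minima on both sides as optimised at B3LYP-D3(BJ)/def2-SVP, comes to 12.9 kcal/mol at B3LYP-D3(BJ)/def2-SVP, 12.0 kcal/mol at B3LYP/6-31G(d), 13.6 kcal/mol at B3LYP-D3(BJ)/def2-TZVP, 14.1 kcal/mol at ωB97X-D/6-311+G(d,p) and 13.8 kcal/mol at ωB97M-V/def2-TZVP. Each comparison starts from the level of the geometries. In one case, going from B3LYP-D3(BJ)/def2-SVP to B3LYP/6-31G(d)//B3LYP-D3(BJ)/def2-SVP, in electronic energy in the gas phase, moves the barrier, counted from the reactant at its lowest located minimum, by 0.9 kcal/mol, which counts as about the same. In another, going from B3LYP-D3(BJ)/def2-SVP to B3LYP-D3(BJ)/def2-TZVP//B3LYP-D3(BJ)/def2-SVP, in electronic energy in the gas phase, moves the barrier, counted from the reactant at its lowest located minimum, by 0.7 kcal/mol, which counts as about the same. Finally, going from B3LYP-D3(BJ)/def2-SVP to ωB97X-D/6-311+G(d,p)//B3LYP-D3(BJ)/def2-SVP, in electronic energy in the gas phase, raises the barrier, counted from the reactant at its lowest located minimum, by 1.2 kcal/mol.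

Continuum solvents come last. For acetonitrile, going from the gas phase to a conductor-like polarizable continuum model of acetonitrile at B3LYP-D3(BJ)/def2-SVP, in electronic energy, moves the barrier, counted from the reactant at its lowest located minimum, by 0.6 kcal/mol, which counts as about the same. The second model gives a separate answer: going from the gas phase to the SMD (solvation model based on density) continuum model of acetonitrile at B3LYP-D3(BJ)/def2-SVP, in electronic energy, lowers the barrier, counted from the reactant at its lowest located minimum, by 1.2 kcal/mol. For toluene, going from the gas phase to a conductor-like polarizable continuum model of toluene at B3LYP-D3(BJ)/def2-SVP, in electronic energy, moves the barrier, counted from the reactant at its lowest located minimum, by 0.3 kcal/mol, which counts as about the same. Its second model completes the set: going from the gas phase to the SMD (solvation model based on density) continuum model of toluene at B3LYP-D3(BJ)/def2-SVP, in electronic energy, moves the barrier, counted from the reactant at its lowest located minimum, by 0.9 kcal/mol, which counts as about the same.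

The step ends in the closed ring. The geometry level gives a reaction energy of -18.3 kcal/mol in electronic energy between the minima at the two ends of the path at B3LYP-D3(BJ)/def2-SVP in the gas phase. The path has a reaction energy of -23.5 kcal/mol in electronic energy between the minima at the two ends of the path at ωB97M-V/def2-TZVP//B3LYP-D3(BJ)/def2-SVP in the gas phase. The two sides show a reaction energy of -23.5 kcal/mol in electronic energy between the separate, relaxed molecules of the two sides at ωB97M-V/def2-TZVP//B3LYP-D3(BJ)/def2-SVP in the gas phase. The blind forecast of -20.0 kcal/mol for the reaction energy in electronic energy between the separate, relaxed molecules of the two sides at ωB97M-V/def2-TZVP//B3LYP-D3(BJ)/def2-SVP in the gas phase came out 3.5 kcal/mol too high.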